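The first thought on seeing `C[C:6]1(C)[C:1](=O)[O:8][C@H:5]1c1ncco1>>C[C:6](C)=[CH:5]c1ncco1.O=[C:1]=[O:8]` goes to the four-membered lactone ring on its left. The step drawn here, read from left to right, is a loss of carbon dioxide from a beta-lactone ([2+2] cycloreversion to an alkene). The ring of the reactant `C[C:6]1(C)[C:1](=O)[O:8][C@H:5]1c1ncco1` is made of C1, O8, C5 and C6. C1 is the carbonyl carbon and O8 is the ring oxygen. C5 carries a hydrogen and an oxazolyl ring, and C6 carries two methyl groups. Read off the drawings, two bonds must break, C6-C1 and C5-O8. The C6-C5 bond rises to a double bond, and the O8-C1 bond gains double-bond character. C1 and O8 end up in carbon dioxide `O=C=O`, and C5 and C6 end up in the alkene `CC(C)=Cc1ncco1` with the oxazolyl ring and the two methyl groups. No bond of the oxazolyl ring stands among those that change.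

The forecaster reasoned that the ring would unfold in one motion. The forecaster expected C5-O8 to stretch clearly, because the oxazolyl ring on C5 could delocalize a developing positive charge. The forecaster expected the departing oxygen to gather negative charge and to accommodate it well. The forecaster argued that the two methyl groups on C6 should stabilize an electron-poor centre. The forecaster expected C6-C1 to remain partly bonded at the saddle point. The forecaster reasoned that the methyl groups and the oxazolyl ring would ease the climb by stabilizing a polarized structure. The forecaster argued that two bonds loosening in a geometry poorly aligned with the forming double bond should still oppose the step. The forecaster assumed that both ring bonds would stretch by a comparable fraction, and it reasoned that the C6-C5 bond would have shortened only in part. The forecaster thought that the driving force of the step would pull the saddle toward the reactant side. The forecaster concluded that the transition state would be central.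

The calculation finds a single imaginary frequency of 766i cm-1. The path has a single stage. The ring carbon-carbon bond enters with a C6-C1 distance of 1.53 Å at the reactant end of the path and stands at a C6-C1 distance of 1.73 Å at the transition state. The forecast of 1.90 Å for C6-C1 was 0.17 Å too long. The next question concerns the ring oxygen. Its bond to C5 begins with a C5-O8 distance of 1.46 Å at the reactant end of the path and reaches a C5-O8 distance of 2.21 Å at the transition state. The forecast of 2.05 Å for C5-O8 was 0.16 Å too short. The two breaking bonds stretch less evenly than the forecaster assumed, with C5-O8 lengthening by the larger fraction.

The motion across the saddle point can be divided between the two bonds. Of the stretching of the two breaking bonds in the imaginary mode, C6-C1 makes up 73%. A second measure of the same motion comes from the electronic structure. The charges are IAO charges and the bond orders are of Wiberg's kind, in the IAO basis, at B3LYP-D3(BJ)/def2-SVP. The two breaking bonds carry a C6-C1 bond order of 0.61 at the transition state and a C5-O8 bond order of 0.17. The remaining pair of ring bonds carries a C6-C5 bond order of 1.17 and an O8-C1 bond order of 1.48. C6-C1 stands at 33% of its change in bond order, and C5-O8 stands at 81% of its change in bond order. At the transition state, C5-O8 is further along than C6-C1. On average the two breaking bonds stand at 57% of their change in bond order at the transition state, alongside a synchronicity of 0.58 at the transition state. The blind forecast that the transition state would be central holds: the transition state is central.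

The last question is the energy of the step. Barriers are counted from the minimum at the reactant end of the path; unless something else is named they are given in free energy (low modes after Grimme, 1 M), in the gas phase, at PBE0-D3(BJ)/def2-TZVP//B3LYP-D3(BJ)/def2-SVP. Over the whole step the calculation arrives at a reaction energy in free energy (low modes after Grimme, 1 M) between the minima at the two ends of the path at PBE0-D3(BJ)/def2-TZVP//B3LYP-D3(BJ)/def2-SVP in the gas phase that comes to -23.0 kcal/mol. Two continuum treatments come next. Going from the gas phase to the SMD (solvation model based on density) continuum model of toluene at B3LYP-D3(BJ)/def2-SVP, in electronic energy, lowers the barrier, counted from the reactant at its lowest located minimum, by 1.6 kcal/mol. Going from the gas phase to the SMD (solvation model based on density) continuum model of acetonitrile at B3LYP-D3(BJ)/def2-SVP, in electronic energy, lowers the barrier, counted from the reactant at its lowest located minimum, by 3.4 kcal/mol. Now the climb itself, with the density functional varied.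

With the saddle point and the minima on both sides kept as optimised at B3LYP-D3(BJ)/def2-SVP, the barrier in free energy (low modes after Grimme, 1 M) above the minimum at the reactant end of the path in the gas phase comes to 30.1 kcal/mol at B3LYP-D3(BJ)/def2-SVP, 30.5 kcal/mol at B3LYP/6-31G(d), 39.0 kcal/mol at ωB97M-V/def2-TZVP, 37.1 kcal/mol at ωB97X-D/6-311+G(d,p) and 33.7 kcal/mol at PBE0-D3(BJ)/def2-TZVP. The blind forecast of 36.0 kcal/mol for the barrier in free energy (low modes after Grimme, 1 M) above the minimum at the reactant end of the path at PBE0-D3(BJ)/def2-TZVP//B3LYP-D3(BJ)/def2-SVP in the gas phase was 2.3 kcal/mol too high.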